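The sulfine `CC(C)/[CH:8]=[S+:1]/[O-:3]` has an isopropyl group and one hydrogen on C8, and C8 is drawn double-bonded to S1. S1 carries the positive formal charge and a single bond to O3, and O3 carries the negative formal charge. The alkyne `CC(=O)OC[C:2]#[C:5]C` has its triple bond between C2 and C5: a methyl group sits on C5, and C2 bears a methylene group whose oxygen belongs to an acetate ester. Neither alkyne carbon carries a hydrogen.

The reaction as drawn is `CC(C)/[CH:8]=[S+:1]/[O-:3].CC(=O)OC[C:2]#[C:5]C>>CC(=O)OC[C:2]1=[C:5](C)[C@H:8](C(C)C)[S:1][O:3]1`. As drawn, from left to right, this step is a 1,3-dipolar cycloaddition of a sulfine (a thiocarbonyl oxide) to an alkyne.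

Which atoms of the two molecules meet? The ends of the three-atom unit C8, S1, O3 meet the two carbons of the triple bond. Two bonds form: C8-C5 joins the carbon with the isopropyl group to the carbon with the methyl group, and O3-C2 joins the oxygen to the carbon with the methylene group. At the saddle point the reacting atoms form a ring of five atoms.

What becomes of the bonds already present? C8-S1 drops to a single bond. C5-C2, a triple bond as drawn in the alkyne, is a double bond in the product. S1-O3 is drawn as a single bond on both sides.

What is new in the product? It has a five-membered ring of C2, C5, C8, S1 and O3, with its double bond between C2 and C5. C2 now bears O3 and the methylene group, C5 bears C8 and the methyl group, and C8 is a stereocentre carrying its hydrogen, the isopropyl group and S1. The formal charges on S1 and O3 are gone. The ester group is drawn unchanged on both sides.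

Barriers from the separated molecules, in electronic energy, in the gas phase, on geometries optimised at B3LYP-D3(BJ)/def2-SVP. 10.3 kcal/mol at B3LYP-D3(BJ)/def2-SVP, 18.7 kcal/mol at B3LYP-D3(BJ)/def2-TZVP: this step's barrier moves by +8.4 kcal/mol between the two. Over 511 steps of the class, computed alike, that change has a median of +8.2 kcal/mol; its middle eight tenths run from +6.9 kcal/mol to +9.8 kcal/mol: this step lies inside that span. In eight of ten or more of these steps the class's median, added to the barrier at B3LYP-D3(BJ)/def2-SVP, gave the barrier at B3LYP-D3(BJ)/def2-TZVP to within 1.6 kcal/mol: on a next step of the class computed alike allow for that much. This step's own sum, 18.5 kcal/mol, misses its barrier at B3LYP-D3(BJ)/def2-TZVP by 0.2 kcal/mol: within the allowance.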